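How high is the barrier of this step, and how far does that figure depend on the calculation behind it?

Start with the groups on the reacting atoms, as drawn: `C[N+:7]([C-:3](c1ccccc1Cl)[CH:9]=[CH2:4])=[CH2:5]>>C[N:7]1[C:3](c2ccccc2Cl)=[CH:9][CH2:4][CH2:5]1`. The step drawn here, read from left to right, is a 1,5-electrocyclisation of a C-vinyl azomethine ylide.

Take the reactant, `[CH2:4]=[CH:9][C-:3](c1ccccc1Cl)[N+:7](=[CH2:5])C`, one atom at a time. Its reacting atoms make an open chain of five: C5, N7, C3, C9, C4. At one end stands C5, a methylene carbon with two hydrogens, joined by a double bond to N7. N7 carries the formal positive charge and also bears a methyl group, which stays outside the change. Next along the chain comes C3, with the formal negative charge; its substituent is a phenyl ring with a chlorine on the ring carbon next to the point of attachment. C9 bears one hydrogen and is joined by a double bond to C4, and C4 is a second methylene end with two hydrogens.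

Now the changes. The two methylene ends meet: C5-C4 forms, and that is the one new bond of the step. N7-C5 drops to a single bond. C9-C4 drops to a single bond. C3-C9 rises to a double bond. The remaining link of the chain, from the nitrogen to the carbon with the chlorophenyl ring, stays single.

The product, `C[N:7]1[CH2:5][CH2:4][CH:9]=[C:3]1c1ccccc1Cl`, holds a new five-membered ring with one nitrogen. Both formal charges are gone, so N7 is a neutral ring nitrogen with its methyl group. C3 now bears the chlorophenyl ring and the ring double bond, and C4 and C5 are adjacent methylene carbons in the ring.

Electronic energies in the gas phase, barriers from the reactant at its lowest located minimum; both levels on geometries from B3LYP-D3(BJ)/def2-SVP. This step's barrier is 13.4 kcal/mol at M06-2X/def2-TZVP and 11.3 kcal/mol at ωB97M-V/def2-TZVP: it moves by -2.1 kcal/mol. The 93 steps of its class computed alike show -1.6 kcal/mol in the median for that change, eight of ten between -2.4 kcal/mol and -1.4 kcal/mol: this step lies inside that span. Add the class's median to a barrier at M06-2X/def2-TZVP: in eight of ten or more of these steps the sum lay within 0.8 kcal/mol of the barrier at ωB97M-V/def2-TZVP; on a next step of the class allow for as much. This step's own sum, 11.8 kcal/mol, misses its barrier at ωB97M-V/def2-TZVP by 0.5 kcal/mol: within the allowance; taken as it is, the barrier at M06-2X/def2-TZVP misses that at ωB97M-V/def2-TZVP by 2.1 kcal/mol; this step is one of the 93 steps counted.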